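Begin with what the drawing fixes: `CC(C)[C:6]1=[CH:7][CH2:9][S:5][CH:8]=[CH:4]1>>CC(C)/[C:6]([CH:7]=[CH2:9])=[CH:4]/[CH:8]=[S:5]`. Sulfur S5 sits between the saturated ring carbon C9 and the ring carbon C8. C9 is bonded to C7, and the isopropyl group stands on C6, the ring carbon between C7 and C4.

The step drawn here, read from left to right, is a six-electron ring opening of a 2H-thiopyran, in which the bond from sulfur to the saturated ring carbon breaks, to an open-chain thiocarbonyl compound with a cis middle double bond.

Read from the two structures, S5-C9 breaks. S5-C8 rises to a double bond, C9-C7 rises to a double bond and C6-C4 rises to a double bond. C7-C6 drops to a single bond and C4-C8 drops to a single bond.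

Two things have to be known: what the opening costs, and how high the saddle point stands. What should the opening cost? The forecaster reasoned that the new carbon-sulfur double bond would be weak and poorly matched in orbital size. It expected the exchange of bonds to cost energy. The forecaster also expected the ring to give up the stabilization of cyclic conjugation, a mistaken premise, since the saturated carbon C9 interrupts the conjugation around the ring. On the forecaster's reasoning, the open chain should therefore lie above the ring. What of the saddle point? The forecaster judged that the weak sulfur-carbon single bond should stretch readily. It reasoned that the barrier should be the cost of opening plus an intrinsic barrier of the step.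

Before any figure, the terms of the count must be fixed. Here the level is ωB97M-V/def2-TZVP//B3LYP-D3(BJ)/def2-SVP in the gas phase, energies are told in electronic energy and a barrier is measured from the reactant at its lowest located minimum, save where something else is named.

How high, then, is the saddle point? The calculation gives a barrier of 31.3 kcal/mol in electronic energy above the reactant at its lowest located minimum at ωB97M-V/def2-TZVP//B3LYP-D3(BJ)/def2-SVP in the gas phase. The blind forecast of 30.0 kcal/mol for the barrier in electronic energy above the reactant at its lowest located minimum at ωB97M-V/def2-TZVP//B3LYP-D3(BJ)/def2-SVP in the gas phase was 1.3 kcal/mol too low, which counts as a hit.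

Does the figure depend on where the count begins? The reactant end of the path offers a second starting point, and from it comes a barrier of 31.2 kcal/mol in electronic energy above the minimum at the reactant end of the path at ωB97M-V/def2-TZVP//B3LYP-D3(BJ)/def2-SVP in the gas phase.

What happens when the same geometries are treated by other methods? With the saddle point and the minima on both sides kept as optimised at B3LYP-D3(BJ)/def2-SVP, the barrier in electronic energy above the reactant at its lowest located minimum in the gas phase comes to 23.7 kcal/mol at B3LYP-D3(BJ)/def2-SVP, 28.0 kcal/mol at PBE0-D3(BJ)/def2-SVP, 29.1 kcal/mol at PBE0-D3(BJ)/def2-TZVP, 29.6 kcal/mol at ωB97X-D/def2-SVP and 31.3 kcal/mol at ωB97M-V/def2-TZVP. How far does each stand from the method of the geometries? Set against B3LYP-D3(BJ)/def2-SVP, PBE0-D3(BJ)/def2-SVP//B3LYP-D3(BJ)/def2-SVP raises the barrier, counted from the reactant at its lowest located minimum, by 4.3 kcal/mol; both barriers are in electronic energy in the gas phase. For the same functional on the other basis set, set against B3LYP-D3(BJ)/def2-SVP, PBE0-D3(BJ)/def2-TZVP//B3LYP-D3(BJ)/def2-SVP raises the barrier, counted from the reactant at its lowest located minimum, by 5.4 kcal/mol; both barriers are in electronic energy in the gas phase. For the remaining functional, set against B3LYP-D3(BJ)/def2-SVP, ωB97X-D/def2-SVP//B3LYP-D3(BJ)/def2-SVP raises the barrier, counted from the reactant at its lowest located minimum, by 5.9 kcal/mol; both barriers are in electronic energy in the gas phase.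

A sceptic still has to ask about the surrounding medium. At B3LYP-D3(BJ)/def2-SVP, in electronic energy, a conductor-like polarizable continuum model of acetonitrile in place of the gas phase moves the barrier, counted from the reactant at its lowest located minimum, by 0.4 kcal/mol: the two values count as about the same. With the other continuum treatment of that solvent, at B3LYP-D3(BJ)/def2-SVP, in electronic energy, the SMD (solvation model based on density) continuum model of acetonitrile in place of the gas phase moves the barrier, counted from the reactant at its lowest located minimum, by 0.3 kcal/mol: the two values count as about the same. Turning to the second solvent, at B3LYP-D3(BJ)/def2-SVP, in electronic energy, a conductor-like polarizable continuum model of toluene in place of the gas phase moves the barrier, counted from the reactant at its lowest located minimum, by 0.2 kcal/mol: the two values count as about the same. With its other continuum treatment, at B3LYP-D3(BJ)/def2-SVP, in electronic energy, the SMD (solvation model based on density) continuum model of toluene in place of the gas phase moves the barrier, counted from the reactant at its lowest located minimum, by 0.2 kcal/mol: the two values count as about the same.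

Where does the step lead? The opening has a 19.7 kcal/mol reaction energy in electronic energy between the reactant and the product, each at its lowest located minimum at ωB97M-V/def2-TZVP//B3LYP-D3(BJ)/def2-SVP in the gas phase. The blind forecast of 12.0 kcal/mol for the reaction energy in electronic energy between the reactant and the product, each at its lowest located minimum at ωB97M-V/def2-TZVP//B3LYP-D3(BJ)/def2-SVP in the gas phase was 7.7 kcal/mol too low. The path has a 26.5 kcal/mol reaction energy in electronic energy between the minima at the two ends of the path at ωB97M-V/def2-TZVP//B3LYP-D3(BJ)/def2-SVP in the gas phase. The functional of the geometries gives a 20.9 kcal/mol reaction energy in electronic energy between the minima at the two ends of the path at B3LYP-D3(BJ)/def2-SVP in the gas phase.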